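I start with what is drawn. `CC(C)/[CH:3]=[S+:8]/[O-:5]` has an isopropyl group on C3, and C3 is double-bonded to S8, which carries O5. The partner is a terminal alkyne, `[CH:2]#[C:6][Si](C)(C)C` in one member and `[CH:2]#[C:6]c1ccccn1` in the other. C2 carries only hydrogen. C6 carries the group that varies: trimethylsilyl or 2-pyridyl. Nothing else differs. So the change sits directly on an atom that gains a bond. C3 must join C6 and O5 must join C2. Two bonds form, C3-C6 and O5-C2, and a five-membered ring closes with S8 and O5 in it.

What would one expect from the structures alone? The forecaster reasoned that O5 would be the nucleophilic end and that negative charge would gather on C6. The forecaster reasoned that the 2-pyridyl ring would accept that charge and lower the empty orbital of the alkyne. It reasoned that a trimethylsilyl group would help only weakly. The forecaster thought the silyl group would also get in the way of the new bond to C3. The forecaster expected the 2-pyridyl member to have the lower barrier, and it guessed the size of the gap as well.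

The level is ωB97M-V/def2-TZVP//B3LYP-D3(BJ)/def2-SVP in the gas phase and the energies are given in electronic energy, unless something else is named; a barrier is counted from the separated molecules. The blind forecast that the 2-pyridyl member would have the lower barrier holds: the barrier in electronic energy above the separated molecules at ωB97M-V/def2-TZVP//B3LYP-D3(BJ)/def2-SVP in the gas phase for the trimethylsilyl member, 20.6 kcal/mol, is higher than that for the 2-pyridyl member, 19.4 kcal/mol. On the width of the gap, the blind forecast of 3.0 kcal/mol for the gap by which the 2-pyridyl member would lie below the other, both barriers taken in electronic energy above the separated molecules at ωB97M-V/def2-TZVP//B3LYP-D3(BJ)/def2-SVP in the gas phase, came out 1.8 kcal/mol too large, which counts as a hit. As a plain difference, the barrier in electronic energy above the separated molecules at ωB97M-V/def2-TZVP//B3LYP-D3(BJ)/def2-SVP in the gas phase of the 2-pyridyl member lies 1.2 kcal/mol below that of the trimethylsilyl member.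

I take that and go to the transition states. The bond orders are of Wiberg's kind, in the IAO basis, at B3LYP-D3(BJ)/def2-SVP. How far along is each one? The transition state is early in both members.

The changed group stands on C6. The next bond to ask about is C3-C6. In the optimised structures, C3-C6 at the transition state of the trimethylsilyl member, 2.33 Å, is shorter than that bond at the transition state of the 2-pyridyl member, 2.38 Å. Then comes the bond at the other end of the alkyne, O5-C2. Here, O5-C2 at the transition state of the 2-pyridyl member, 1.97 Å, is shorter than that bond at the transition state of the trimethylsilyl member, 2.04 Å. I note both and move on.

Next, the balance between the two new bonds. At the transition state of the trimethylsilyl member, C3-C6 and O5-C2 are about equally far along. Across the pair, the two members are about the same in the share of its change in bond order that C3-C6 has made and the share of its change in bond order that O5-C2 has made, all at the transition state. I leave that as the finding.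

Where does each step end? In the calculation, the reaction energy in electronic energy between the separate, relaxed molecules of the two sides at ωB97M-V/def2-TZVP//B3LYP-D3(BJ)/def2-SVP in the gas phase for the trimethylsilyl member, -48.3 kcal/mol, is higher than that for the 2-pyridyl member, -56.6 kcal/mol.

One question remains. Does the O5-C2 distance at the transition state go along with the barrier here?

In this pair the lower barrier in electronic energy above the separated molecules at ωB97M-V/def2-TZVP//B3LYP-D3(BJ)/def2-SVP in the gas phase goes with the shorter O5-C2 distance at the transition state.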